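Start with what the forecaster could see, and what it could not. It had the structures, the bonds that change, the level and the medium, and it had no number from the calculation. You get the same view now: `Fc1cc(F)cc([C:6]2(c3cc(F)cc(F)c3)[N:2]=[N:4][CH2:5][S:9]2)c1>>Fc1cc(F)cc([C-:6](c2cc(F)cc(F)c2)[S+:9]=[CH2:5])c1.[N:2]#[N:4]`.

As drawn, from left to right, this step is a loss of dinitrogen from a 2,5-dihydro-1,3,4-thiadiazole to a reactive thiocarbonyl ylide, which goes on to a thiirane in the Barton-Kellogg olefination.

Read the left side slowly. The reactant is a five-membered ring. Its atoms run C6, N2, N4, C5, S9 and back to C6, with a double bond between N2 and N4. C6 carries two phenyl rings, each with two fluorines, and C5 is a bare methylene. Which bonds must go? C5-N4 and N2-C6 break, and those two cuts free the two nitrogens as dinitrogen, drawn with a triple bond on the right. What stays is a chain of C6, S9 and C5, with a negative charge drawn on C6, a positive charge on S9 and a double bond between S9 and C5.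

How would you reason from this alone? The forecaster thought the two breaking bonds would differ. It reasoned that the two fluorinated rings on C6 would delocalize the negative charge growing at that end. It reasoned that C5 would find support only through the sulfur. From that difference the forecaster expected N2-C6 to stretch further than C5-N4 at the transition state.

What about the height of the climb? The forecaster argued that two single bonds would have to weaken before any gain from dinitrogen could be felt. It expected the rings on C6 and the lone pair on S9 to lower that cost. It also expected the bare methylene end to make the step somewhat harder than for a fully substituted ring, and it concluded with one figure for the barrier.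

And the look of the saddle? The forecaster reasoned that the release of dinitrogen would pull the saddle toward the reactant side in energy. It thought the bond stretching needed would keep the geometry intermediate, and it judged the transition state central.

Now open the calculation, and take the height first. Unless something else is named, an energy here is a free energy (low modes after Grimme, 1 atm) at ωB97M-V/def2-TZVP on geometries from B3LYP-D3(BJ)/def2-SVP in the gas phase, and a barrier is counted from the minimum at the reactant end of the path. The calculation puts the step at a barrier of 22.5 kcal/mol in free energy (low modes after Grimme, 1 atm) above the minimum at the reactant end of the path at ωB97M-V/def2-TZVP//B3LYP-D3(BJ)/def2-SVP in the gas phase. The blind forecast of 27.0 kcal/mol for the barrier in free energy (low modes after Grimme, 1 atm) above the minimum at the reactant end of the path at ωB97M-V/def2-TZVP//B3LYP-D3(BJ)/def2-SVP in the gas phase lies 4.5 kcal/mol over the calculated value. For the step from end to end, you have a -8.7 kcal/mol reaction energy in free energy (low modes after Grimme, 1 atm) between the minima at the two ends of the path at ωB97M-V/def2-TZVP//B3LYP-D3(BJ)/def2-SVP in the gas phase.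

What does the top of the climb look like? The path has a single stage. The saddle point carries a single imaginary frequency of 462i cm-1. What moves in that mode? C5-N4 makes up 87% of the stretching of the two breaking bonds in the imaginary mode, and N2-C6 makes up 13% of the stretching of the two breaking bonds in the imaginary mode.

Now the distances, beginning in the intact ring. You start with a C5-N4 distance of 1.47 Å at the reactant end of the path and an N2-C6 distance of 1.51 Å. Then go up to the top of the climb and measure again. There you find a C5-N4 distance of 1.86 Å at the transition state. The forecast of 1.95 Å for C5-N4 is 0.09 Å longer than the calculated value and counts as a hit. The partner bond shows an N2-C6 distance of 2.21 Å. The forecast of 2.25 Å for N2-C6 is 0.04 Å longer than the calculated value and counts as a hit.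

Distances are one measure, and bond orders are another. By bond order is meant the Wiberg bond order in the IAO basis, by charge the IAO charge, at B3LYP-D3(BJ)/def2-SVP. The two breaking bonds carry C5-N4 with a bond order of 0.54 at the transition state and N2-C6 with a bond order of 0.35. The bonds to sulfur carry C5-S9 with a bond order of 1.19 and C6-S9 with a bond order of 1.15, and the two nitrogens share N4-N2 with a bond order of 2.48.

How far have the breaking bonds come? C5-N4 stands at 47% of its change in bond order, and N2-C6 stands at 64% of its change in bond order. On average the two breaking bonds stand at 55% of their change in bond order, with a synchronicity of 0.85 at the transition state.

So where on the path does the saddle stand? The blind forecast that the transition state would be central holds: the saddle point is central.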